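`CCCc1ccc(-[c:1]2[n:2][n:7][n:9](C)[n:6]2)cc1`

The reactant is built around a five-membered ring of one carbon and four nitrogens, and its ring atoms, in order, are C1, N2, N7, N9 and N6. C1 is the ring carbon and carries a phenyl ring, which itself bears a propyl group. N9 carries a methyl group. The ring neighbours of C1 are therefore N2 and N6, and those of N9 are N7 and N6.

With labels on the reacting atoms, the step is drawn as `CCCc1ccc(-[c:1]2[n:2][n:7][n:9](C)[n:6]2)cc1>>CCCc1ccc([C:1]#[N+:6][N-:9]C)cc1.[N:2]#[N:7]`. The step drawn here, read from left to right, is a loss of dinitrogen from a 2,5-disubstituted tetrazole to a nitrile imine.

What does the drawing ask of the ring? Two of its bonds break, C1-N2 and N9-N7. N2 and N7 leave as dinitrogen, in which N7-N2 is drawn as a triple bond. What remains is an open chain of C1, N6 and N9. In that chain C1-N6 is drawn as a triple bond, N6 bears a formal positive charge and N9 a formal negative charge. The bond from C1 to the phenyl ring and the bond from N9 to the methyl carbon appear on both sides of the arrow, so the two groups end up at the two ends of the chain.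

Two conventions apply to all that comes next. Throughout, energies are given in electronic energy at B3LYP-D3(BJ)/def2-SVP in the gas phase, unless something else is named, and a barrier is counted from the minimum at the reactant end of the path. Likewise, the bond orders are of Wiberg's kind, in the IAO basis and the charges are IAO charges.

The atoms to watch on the climb are C1 and N2, which share one breaking bond, and N9 and N7, which share the other. At 23% of the stretch of the path in which the bonds change the electronic energy at B3LYP-D3(BJ)/def2-SVP in the gas phase is 28.4 kcal/mol above the minimum at the reactant end of the path, with C1-N2 at 1.41 Å (bond order 1.12), N9-N7 at 1.79 Å (0.78).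

Where does the transition state lie? The transition state lies at 55% of the stretch of the path in which the bonds change.

How high does it stand? The reactant faces a barrier in electronic energy above the minimum at the reactant end of the path at B3LYP-D3(BJ)/def2-SVP in the gas phase that comes to 44.0 kcal/mol. Beside it stands a barrier in electronic energy above the minimum at the reactant end of the path at ωB97M-V/def2-TZVP//B3LYP-D3(BJ)/def2-SVP in the gas phase that comes to 51.6 kcal/mol.

How far have the two breaking bonds changed at the transition state? The two breaking bonds have made 69% of their change in bond order at the transition state, on average: by that measure (under 40% early, over 60% late) it is late; where it lies on the way, in per cent of the stretch, is another measure. The path has a single stage.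

On the far side of the transition state, the atoms to read again are C1, N2, N9 and N7. At 77% of the stretch of the path in which the bonds change the electronic energy at B3LYP-D3(BJ)/def2-SVP in the gas phase is 38.6 kcal/mol above the minimum at the reactant end of the path, with C1-N2 at 2.16 Å (bond order 0.19), N9-N7 at 2.34 Å (0.16). The point at 77% of that stretch is not the path's end: its energy stands 13.5 kcal/mol above the minimum at the product end of the path. The step as a whole carries a 25.1 kcal/mol reaction energy in electronic energy between the minima at the two ends of the path at B3LYP-D3(BJ)/def2-SVP in the gas phase.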